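One group is all that separates these two reactions. The methoxy member brings the alkyne `CO[C:6]#[C:4]C` to the nitrile oxide `N#Cc1cccc([C:1]#[N+:8][O-:3])c1`, and the hydroxymethyl member brings the alkyne `C[C:4]#[C:6]CO` to that same nitrile oxide. The methyl group on C4 stays, and so does the aryl ring with its cyano group on the partner.

Where does the change sit relative to the reacting atoms? The reaction of the methoxy member, as drawn, is `N#Cc1cccc([C:1]#[N+:8][O-:3])c1.CO[C:6]#[C:4]C>>CO[c:6]1[c:1](-c2cccc(C#N)c2)[n:8][o:3][c:4]1C`. C1-C6 forms and O3-C4 forms, and the product carries a ring of five atoms. The varied group stands on C6, and C6 gains one of the two new bonds. The change therefore sits directly on a reacting atom, with its oxygen attached to C6 in one member and its methylene carbon attached to C6 in the other.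

Does this change reach the barrier, and in which direction? Throughout, unless the sentence names something else, read every energy as electronic energy at ωB97M-V/def2-TZVP on geometries from B3LYP-D3(BJ)/def2-SVP in the gas phase and every barrier as measured from the separated molecules. For the pair, from the hydroxymethyl member to the methoxy member the barrier in electronic energy above the separated molecules at ωB97M-V/def2-TZVP//B3LYP-D3(BJ)/def2-SVP in the gas phase goes up by 1.2 kcal/mol, from 13.8 kcal/mol to 15.0 kcal/mol.

What do the two transition states look like? For the description of bonds and atoms, by bond order is meant the Wiberg bond order in the IAO basis, by charge the IAO charge, at B3LYP-D3(BJ)/def2-SVP. In the calculation, the transition state is early in both members, and in each the reacting atoms form a ring of five atoms.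

The next bond to ask about is C1-C6, at the carbon with the changed group, and then O3-C4 at the other end of the alkyne. How far have these two come, how evenly, and what charge sits on the nitrile oxide atoms they join? The two members are about the same in the mean share of their change in bond order that the two forming bonds have made, the charge on C1, the charge on O3 and the synchronicity, all at the transition state.

That leaves the two alkyne carbons. What charge does the carbon with the changed group carry? Here the charge on C6 at the transition state of the methoxy member, 0.08 e, is more positive than that at the transition state of the hydroxymethyl member, -0.13 e. And what charge does its neighbour carry, the carbon with the methyl group? There the charge on C4 at the transition state of the hydroxymethyl member, 0.02 e, is more positive than that at the transition state of the methoxy member, -0.08 e.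

Where does each step end? The methoxy member arrives at `COc1c(-c2cccc(C#N)c2)noc1C`, and the hydroxymethyl member arrives at `Cc1onc(-c2cccc(C#N)c2)c1CO`. For these two ends, the calculation has it that the reaction energy in electronic energy between the separate, relaxed molecules of the two sides at ωB97M-V/def2-TZVP//B3LYP-D3(BJ)/def2-SVP in the gas phase for the methoxy member, -90.8 kcal/mol, is lower than that for the hydroxymethyl member, -87.4 kcal/mol.

The geometry optimisations supply energies of their own, and from them the barrier in electronic energy above the separated molecules at B3LYP-D3(BJ)/def2-SVP in the gas phase for the methoxy member, 10.3 kcal/mol, is higher than that for the hydroxymethyl member, 8.1 kcal/mol.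

Which charge at the transition state goes with the lower barrier in this pair?

In this pair the lower barrier in electronic energy above the separated molecules at ωB97M-V/def2-TZVP//B3LYP-D3(BJ)/def2-SVP in the gas phase goes with the more positive charge on C4 at the transition state.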